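`CC(=O)c1cc[c:2](-[c:1]2[n:9][o:8][c:5](=O)[o:7]2)o1`

Which of C2-N9, C2-C1, N9-O8 and C5-O7 have to be made and which broken in `CC(=O)c1cc[c:2](-[c:1]2[n:9][o:8][c:5](=O)[o:7]2)o1>>CC(=O)c1cc[c:2]([N:9]=[C:1]=[O:7])o1.O=[C:5]=[O:8]`?

The step drawn here, read from left to right, is a loss of carbon dioxide from a dioxazolone to an isocyanate (the Lossen type).

C2-N9 forms, and it is the one new bond among the four you name; C2-C1, N9-O8 and C5-O7 break. Look at the reactant, a furan: a ring of five atoms, one of them an oxygen. The ring carbon C2 stands next to that oxygen and carries C1. The ring carbon on the other side of the oxygen carries an acetyl group. C1 belongs to the dioxazolone, a second five-membered ring that runs C1, N9, O8, C5, O7 and back to C1. C5 bears a carbonyl oxygen besides its two ring oxygens, and C1 has no partner beyond C2 and its two ring neighbours. The product side holds two separate molecules. One is the isocyanate on the furan: C2 passes from C1 to N9, N9 is doubly bonded to C1, and C1-O7 rises to a double bond. The other is carbon dioxide, made of C5, O8 and the carbonyl oxygen of C5; O8-C5 rises to a double bond.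

Electronic energies in the gas phase are used throughout; by reaction energy is meant the difference between the separate, relaxed molecules of the two sides; the geometries come from B3LYP-D3(BJ)/def2-SVP and stay the same at both levels. From B3LYP/def2-SVP to B3LYP-D3(BJ)/def2-SVP this step's reaction energy goes from -48.2 kcal/mol to -44.9 kcal/mol, a shift of +3.3 kcal/mol. Over 256 counted steps of this class, the same change of level shifts the reaction energy by +3.5 kcal/mol in the median, by +3.2 kcal/mol to +4.2 kcal/mol in eight of ten; this step, one of those counted, lies inside that span. On a further step of the class, add 3.5 kcal/mol to its reaction energy at B3LYP/def2-SVP to estimate the one at B3LYP-D3(BJ)/def2-SVP, with a margin of 0.7 kcal/mol, as far as that span reaches from the median; the margin tells how well the one level can stand in for the other in this class, not how accurate either is. Applied to this step, the rule turns -48.2 kcal/mol into -44.7 kcal/mol (plus 3.5 kcal/mol); the calculation at B3LYP-D3(BJ)/def2-SVP has -44.9 kcal/mol; 0.2 kcal/mol apart, inside the margin.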